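Student: When the diazo compound meets acrylamide, what happens along the way to the ring, and where does the top of the climb lie?

Let us start at the reactant end, with both molecules still as drawn. One partner is `COC(=O)[C:8](C#N)=[N+:5]=[N-:4]`. Its carbon C8 carries a methyl ester group and a cyano group, and it is doubly bonded to N5, which bears the formal positive charge. N5 in turn is doubly bonded to the terminal N4, which bears the formal negative charge. The other partner is `NC(=O)[CH:9]=[CH2:1]`, an alkene whose methylene end is C1 and whose carbon C9 carries the primary amide group.

The product is `COC(=O)[C@@:8]1(C#N)[N:5]=[N:4][C@@H:9](C(N)=O)[CH2:1]1`. Reading its ring atom by atom gives C8, N5, N4, C9 and C1, a ring of five members. Two bonds are needed to close it: C8-C1 forms, and N4-C9 forms. Inside the ring, C8-N5 drops to a single bond and C1-C9 drops to a single bond, while the two nitrogen atoms stay joined by a double bond in the drawing. At the transition state the reacting atoms form a ring of five atoms as well.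

That leaves several things open. How many stages does the path have? Where on it does the transition state lie? How high is the barrier? And where do the two new bonds stand at each end of the stretch?

Two conventions come in here. On energies, what follows is electronic energy at B3LYP-D3(BJ)/def2-SVP in the gas phase wherever nothing else is named, with each barrier counted from the complex of the two partners. On bonding, the bond orders are of Wiberg's kind, in the IAO basis.

As for the shape of the path, the path runs in one stage.

Now look at the two contacts between the partners near the start of the stretch, the carbon-carbon one and the nitrogen-carbon one: at 5% of the stretch of the path in which the bonds change the electronic energy at B3LYP-D3(BJ)/def2-SVP in the gas phase is 10.0 kcal/mol above the complex of the two partners, with C8-C1 at 2.58 Å (bond order 0.07), N4-C9 at 2.58 Å (0.05).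

The next thing to look for is the saddle point. In the calculation, the transition state lies at 42% of the stretch of the path in which the bonds change, and judged by how far the bond changes have come, the transition state is early. The climb to it comes out as a barrier in electronic energy above the complex of the two partners at B3LYP-D3(BJ)/def2-SVP in the gas phase that comes to 20.3 kcal/mol. A single-point energy on the same geometry gives a barrier in electronic energy above the complex of the two partners at ωB97M-V/def2-TZVP//B3LYP-D3(BJ)/def2-SVP in the gas phase that comes to 23.4 kcal/mol.

How do the two new bonds proceed through the stretch? For the carbon-carbon bond, C8-C1 reaches half of its change at 47% of the stretch of the path in which the bonds change. For the nitrogen-carbon bond, N4-C9 reaches half of its change at 54% of that stretch.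

What remains is the product end, where the same two distances are worth reading again, along with the energy: at 98% of the stretch of the path in which the bonds change the electronic energy at B3LYP-D3(BJ)/def2-SVP in the gas phase is 9.3 kcal/mol below the complex of the two partners, with C8-C1 at 1.58 Å (bond order 0.93), N4-C9 at 1.62 Å (0.89).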